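`Fc1c(F)c(F)c([N:7]=[N+:6]=[N-:1])c(F)c1F.C/[CH:8]=[CH:5]/C=O`

A pentafluorophenyl ring sits on N7 of the azide, and N1 is the terminal nitrogen of its chain; on the alkene, a methyl group sits on C8 and an aldehyde group on C5. The reaction is drawn as `Fc1c(F)c(F)c([N:7]=[N+:6]=[N-:1])c(F)c1F.C/[CH:8]=[CH:5]/C=O>>C[C@@H:8]1[N:7](c2c(F)c(F)c(F)c(F)c2F)[N:6]=[N:1][C@H:5]1C=O`. N7-C8 forms, N1-C5 forms, and C8-C5 and N6-N7 each drop to a single bond. The product `C[C@H]1[C@H](C=O)N=NN1c1c(F)c(F)c(F)c(F)c1F` carries a five-membered ring of three nitrogens and two carbons. The step drawn here, read from left to right, is a 1,3-dipolar cycloaddition of an azide to an alkene.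

The forecaster reasoned that the pentafluorophenyl ring would lower the frontier orbitals of the azide and the aldehyde group those of the alkene. Both partners should then be electron-poor, so neither pairing of frontier orbitals should be very favorable. The barrier should therefore sit somewhat above that of an azide and alkene with complementary partners. The forecaster reasoned that converting two pi bonds into two sigma bonds would release energy. The azide's lost stabilisation should hold that release back.

The setting, unless another is named: electronic energy, ωB97M-V/def2-TZVP//B3LYP-D3(BJ)/def2-SVP, the gas phase, with a barrier measured from the separated molecules. The saddle point is the s-cis form, with the oxygen of the carbonyl group on the same side of its bond to C5 as the double bond C8-C5. The climb to it comes to a barrier of 17.0 kcal/mol at ωB97M-V/def2-TZVP//B3LYP-D3(BJ)/def2-SVP in the gas phase, in electronic energy, above the separated molecules. The blind forecast of 18.0 kcal/mol for the barrier in electronic energy above the separated molecules at ωB97M-V/def2-TZVP//B3LYP-D3(BJ)/def2-SVP in the gas phase lies 1.0 kcal/mol over the calculated value and counts as a hit.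

The same geometries serve for other levels of theory. With the saddle point and the minima on both sides kept as optimised at B3LYP-D3(BJ)/def2-SVP, the barrier in electronic energy above the separated molecules in the gas phase comes to 10.6 kcal/mol at B3LYP-D3(BJ)/def2-SVP, 10.6 kcal/mol at PBE0-D3(BJ)/def2-SVP, 14.3 kcal/mol at ωB97X-D/def2-SVP, 19.4 kcal/mol at ωB97X-D/def2-TZVP and 17.0 kcal/mol at ωB97M-V/def2-TZVP. Each of these can be set against the level of the geometry itself. Set against B3LYP-D3(BJ)/def2-SVP, PBE0-D3(BJ)/def2-SVP//B3LYP-D3(BJ)/def2-SVP moves the barrier, counted from the separated molecules, by 0.0 kcal/mol: the two values count as about the same; both barriers are in electronic energy in the gas phase. Staying with the same basis set, set against B3LYP-D3(BJ)/def2-SVP, ωB97X-D/def2-SVP//B3LYP-D3(BJ)/def2-SVP raises the barrier, counted from the separated molecules, by 3.7 kcal/mol; both barriers are in electronic energy in the gas phase. For the last comparison, set against B3LYP-D3(BJ)/def2-SVP, ωB97X-D/def2-TZVP//B3LYP-D3(BJ)/def2-SVP raises the barrier, counted from the separated molecules, by 8.8 kcal/mol; both barriers are in electronic energy in the gas phase.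

Continuum solvent models come next. Going from the gas phase to a conductor-like polarizable continuum model of acetonitrile at B3LYP-D3(BJ)/def2-SVP, in electronic energy, raises the barrier, counted from the separated molecules, by 1.2 kcal/mol. In the second model of that solvent, going from the gas phase to the SMD (solvation model based on density) continuum model of acetonitrile at B3LYP-D3(BJ)/def2-SVP, in electronic energy, moves the barrier, counted from the separated molecules, by 0.0 kcal/mol: the two values count as about the same. With the other solvent, going from the gas phase to a conductor-like polarizable continuum model of toluene at B3LYP-D3(BJ)/def2-SVP, in electronic energy, moves the barrier, counted from the separated molecules, by 0.7 kcal/mol: the two values count as about the same, and going from the gas phase to the SMD (solvation model based on density) continuum model of toluene at B3LYP-D3(BJ)/def2-SVP, in electronic energy, moves the barrier, counted from the separated molecules, by 0.1 kcal/mol: the two values count as about the same.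

The step leads on to the ring. The path ends with a reaction energy of -19.5 kcal/mol at ωB97M-V/def2-TZVP//B3LYP-D3(BJ)/def2-SVP in the gas phase, in electronic energy, between the minima at the two ends of the path. The same path shows a reaction energy of -12.7 kcal/mol at B3LYP-D3(BJ)/def2-SVP in the gas phase, in electronic energy, between the minima at the two ends of the path. The two sides show a reaction energy of -26.6 kcal/mol at ωB97M-V/def2-TZVP//B3LYP-D3(BJ)/def2-SVP in the gas phase, in electronic energy, between the separate, relaxed molecules of the two sides. The blind forecast of -25.0 kcal/mol for the reaction energy in electronic energy between the separate, relaxed molecules of the two sides at ωB97M-V/def2-TZVP//B3LYP-D3(BJ)/def2-SVP in the gas phase lies 1.6 kcal/mol over the calculated value and counts as a hit.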